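I start with the drawing: `C[N+:9](C)([CH2:6][CH3:3])[CH-:8][c:7]1ccccc1F>>[CH2:3]=[CH2:6].C[N:9](C)[CH2:8][c:7]1ccccc1F`. N9 carries the formal positive charge and C8 the formal negative charge, and the two are bonded. N9 also holds two methyl groups and an ethyl group, made of C6 and C3. C8 carries the 2-fluorophenyl group through C7. The other member is `[CH3:3][CH2:6][N+:9](C)(C)[CH-:8]C#N`. There the cyano group stands on C8 in place of the ring. Everything else is unchanged. The one change sits on an atom that gains a bond.

What has to happen? H3 leaves C3 and lands on C8. H3-C8 forms, H3-C3 breaks and C6-N9 breaks. C3-C6 rises to a double bond. The two products are `C=C` and the neutral amine `CN(C)Cc1ccccc1F`.

What would one expect from the structures? The forecaster reasoned that the barrier would depend on how willing C8 would be to act as a base. It reasoned that the cyano group would stabilise the negative charge strongly and would leave a much weaker base at C8. The forecaster thought the 2-fluorophenyl group would stabilise that charge only moderately. It expected the 2-fluorophenyl member to have the lower barrier. It guessed a size for the gap as well.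

Energies are given in electronic energy at ωB97M-V/def2-TZVP//B3LYP-D3(BJ)/def2-SVP in the gas phase, unless something else is named, and a barrier is counted from the reactant at its lowest located minimum. The blind forecast that the 2-fluorophenyl member would have the lower barrier holds: the barrier in electronic energy above the reactant at its lowest located minimum at ωB97M-V/def2-TZVP//B3LYP-D3(BJ)/def2-SVP in the gas phase for the 2-fluorophenyl member, 18.4 kcal/mol, is lower than that for the cyano member, 26.0 kcal/mol. On the size of the gap, the blind forecast of 6.0 kcal/mol for the gap by which the 2-fluorophenyl member would lie below the other, both barriers taken in electronic energy above the reactant at its lowest located minimum at ωB97M-V/def2-TZVP//B3LYP-D3(BJ)/def2-SVP in the gas phase, came out 1.6 kcal/mol too small, which counts as a hit. In the calculation, the barrier in electronic energy above the reactant at its lowest located minimum at ωB97M-V/def2-TZVP//B3LYP-D3(BJ)/def2-SVP in the gas phase of the 2-fluorophenyl member lies 7.6 kcal/mol below that of the cyano member.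

Now the transition states. By bond order is meant the Wiberg bond order in the IAO basis, at B3LYP-D3(BJ)/def2-SVP. The new group stands on C8. The bond to ask about is H3-C8, where C8 takes up the hydrogen. H3-C8 at the transition state of the 2-fluorophenyl member, 1.68 Å, is longer than that bond at the transition state of the cyano member, 1.60 Å. Then I look at C6-N9, which breaks to free the amine. C6-N9 at the transition state of the cyano member, 2.19 Å, is shorter than that bond at the transition state of the 2-fluorophenyl member, 2.24 Å. That leaves H3-C3 and the overall progress of the three bonds. The two members are about the same in the H3-C3 distance and the mean share of their change in bond order that the three forming and breaking bonds have made, all at the transition state.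

Inside each member, which bond has come how far? C6-N9 is further along than H3-C8 at the transition state of the 2-fluorophenyl member, and at the transition state of the 2-fluorophenyl member, H3-C3 and H3-C8 are about equally far along. I turn to the cyano member. At the transition state of the cyano member, C6-N9 is further along than H3-C8, and at the transition state of the cyano member, H3-C3 and H3-C8 are about equally far along.

How evenly do the three bonds change? The synchronicity at the transition state of the 2-fluorophenyl member, 0.68, is smaller than that at the transition state of the cyano member, 0.77. Where does the step end? The reaction energy in electronic energy between the separate, relaxed molecules of the two sides at ωB97M-V/def2-TZVP//B3LYP-D3(BJ)/def2-SVP in the gas phase for the cyano member, -14.8 kcal/mol, is higher than that for the 2-fluorophenyl member, -28.4 kcal/mol. One more pair of barriers belongs here. The barrier in electronic energy above the reactant at its lowest located minimum at B3LYP-D3(BJ)/def2-SVP in the gas phase for the cyano member, 15.5 kcal/mol, is higher than that for the 2-fluorophenyl member, 10.2 kcal/mol.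

And the H3-C8 distance at the transition state, does it go along with the barrier here?

In this pair the lower barrier in electronic energy above the reactant at its lowest located minimum at ωB97M-V/def2-TZVP//B3LYP-D3(BJ)/def2-SVP in the gas phase goes with the longer H3-C8 distance at the transition state.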